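`N#C[C:6]1=[C:11](C#N)[C@@:5]2(c3cccnc3)[CH:1]=[CH:2][C@@H:4]1[CH2:10][CH2:3]2`

The bonds to break are C5-C3 and C4-C10, and the reaction as drawn is `N#C[C:6]1=[C:11](C#N)[C@@:5]2(c3cccnc3)[CH:1]=[CH:2][C@@H:4]1[CH2:10][CH2:3]2>>N#C[c:6]1[c:11](C#N)[c:5](-c2cccnc2)[cH:1][cH:2][cH:4]1.[CH2:10]=[CH2:3]`. The step drawn here, read from left to right, is a retro-Diels-Alder loss of an alkene from a bicyclooctadiene to an arene.

Start with the reactant, `N#C[C:6]1=[C:11](C#N)[C@@:5]2(c3cccnc3)[CH:1]=[CH:2][C@@H:4]1[CH2:10][CH2:3]2`. It is a six-membered ring of C5, C11, C6, C4, C2 and C1, spanned across its width by a saturated two-carbon bridge. C5 and C4 are the bridgeheads, and three bridges run between them. One bridge is C11 and C6, joined by a double bond, with a cyano group on each of the two carbons. C11 is attached to C5, and C6 to C4. The second bridge is C1 and C2, also joined by a double bond, each carbon bearing one hydrogen. C1 is attached to C5, and C2 to C4. The third bridge is the pair of methylene carbons, C3 on C5 and C10 on C4, joined by a single bond.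

The bridgeheads differ in what they carry. C5 has a pyridine ring, bound through its three-position, and so has four carbon neighbours. C4 has one hydrogen.

Once C5-C3 and C4-C10 are gone, the two methylene carbons leave as a separate molecule, and C10-C3 rises to a double bond in ethene, `C=C`. C5-C11, C5-C1, C6-C4 and C4-C2, all single in the reactant, gain double-bond character. C11-C6 and C2-C1, both double in the reactant, become bonds of the new ring. What is new in `N#C[c:6]1[cH:4][cH:2][cH:1][c:5](-c2cccnc2)[c:11]1C#N` is a benzene ring, with cyano groups on the neighbouring carbons C11 and C6, the pyridine ring on C5, and hydrogen on C4, C2 and C1.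

Gas phase, electronic energies, barriers from the reactant at its lowest located minimum; the geometries come from B3LYP-D3(BJ)/def2-SVP. Between B3LYP/def2-SVP and B3LYP-D3(BJ)/def2-SVP this step's barrier moves by -1.0 kcal/mol: from 29.0 kcal/mol to 28.0 kcal/mol. The 78 steps of its class computed alike show -1.0 kcal/mol in the median for that change, eight of ten between -1.5 kcal/mol and -0.8 kcal/mol: this step lies inside that span. The barrier at B3LYP/def2-SVP with the class's median added came within 0.5 kcal/mol of the barrier at B3LYP-D3(BJ)/def2-SVP in eight of ten or more of these steps: allow for as much on a next step of the class. For this step too the sum came within the allowance: 28.0 kcal/mol, 0.0 kcal/mol from its barrier at B3LYP-D3(BJ)/def2-SVP.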